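In `C[C@@:2]1(c2ccc([N+](=O)[O-])cc2)[CH2:4][C:6](=O)[O:7]1`, C2 bears a methyl group and a para-nitrophenyl group and is bonded to the ring atoms C4 and O7. C4 is a methylene carbon with two hydrogens, C6 is a carbonyl carbon whose oxygen lies outside the ring, and O7 is the ring oxygen, bonded to C2 and C6. The reaction as drawn is `C[C@@:2]1(c2ccc([N+](=O)[O-])cc2)[CH2:4][C:6](=O)[O:7]1>>C[C:2](c1ccc([N+](=O)[O-])cc1)=[O:7].O=[C:6]=[CH2:4]`. The step drawn here, read from left to right, is a [2+2] cycloreversion of a beta-lactone to a ketene and a carbonyl compound.

The lactone has a four-membered ring, running through C2, C4, C6 and O7. Its one stereocentre is C2, which carries four different neighbours: the methyl carbon, an aryl carbon, C4 and O7. The nitro group stands para to the point where the aryl ring joins C2, and it is drawn with a positive nitrogen and a negative oxygen, while the molecule as a whole is neutral. The methyl group, the aryl ring and the nitro group take part in none of the bond changes. Two bonds break, C4-C2 and O7-C6. These are opposite edges of the ring and share no atom. The other two ring bonds stay and change order. C2-O7 rises to a double bond: in `C[C:2](=[O:7])c1ccc([N+](=O)[O-])cc1` it is the carbonyl group of a ketone, and C2 bears the methyl and para-nitrophenyl groups and is no stereocentre in this product. C4-C6 rises to a double bond: in `[CH2:4]=[C:6]=O` C6 bears two double bonds, one to C4 and one to its carbonyl oxygen, and C4 is a methylene end.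

Barriers from the reactant at its lowest located minimum, in electronic energy, in the gas phase, on geometries optimised at B3LYP-D3(BJ)/def2-SVP. From B3LYP-D3(BJ)/def2-SVP to ωB97M-V/def2-TZVP this step's barrier goes from 48.0 kcal/mol to 54.9 kcal/mol: by +6.9 kcal/mol. Of its class 161 steps are computed alike: for them that move has a median of +5.4 kcal/mol, and eight of ten lie between +3.5 kcal/mol and +7.9 kcal/mol: this step lies inside that span. Add the class's median to a barrier at B3LYP-D3(BJ)/def2-SVP: in eight of ten or more of these steps the sum lay within 2.5 kcal/mol of the barrier at ωB97M-V/def2-TZVP; on a next step of the class allow for as much. Held against this step: the sum, 53.4 kcal/mol, lies 1.5 kcal/mol from the barrier at ωB97M-V/def2-TZVP, 54.9 kcal/mol: inside the allowance.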